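`C[N+:6](C)([C@@H:1](c1ccc(Br)cc1)[CH:3]=[CH2:5])[O-:4]>>C[N:6](C)[O:4][CH2:5]/[CH:3]=[CH:1]/c1ccc(Br)cc1`

`COC(OC)[C@H:1]([CH:3]=[CH2:5])[N+:6](C)(C)[O-:4]>>COC(OC)/[CH:1]=[CH:3]/[CH2:5][O:4][N:6](C)C`

Taken from left to right as drawn, each of the two reactions is a [2,3]-Meisenheimer rearrangement of an allylic amine oxide.

Both members share one reacting framework. On the left-hand side of each reaction stands an allylic amine oxide: N6 bears two methyl groups and the negatively charged O4, carries a positive formal charge and is bonded to C1; C1 is bonded to C3, and C3 is double-bonded to the terminal methylene carbon C5. On the right-hand side of each stands an uncharged open chain in which the dimethylamino nitrogen N6 is bonded to O4, O4 to C5 and C5 to C3, with a trans double bond between C3 and C1. The right-hand side has the new bond C5-O4, and C1-N6 is lost. C3-C1 rises to a double bond, and C5-C3 drops to a single bond. The one group changed is the group on C1: a 4-bromophenyl ring in the 4-bromophenyl member, a dimethoxymethyl group in the dimethoxymethyl member. On the left-hand side, C1 is the carbon that bears both this group and N6. On the right-hand side, the group sits on an end of the double bond, with C3 between C1 and C5, the carbon that bears O4.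

Only the level changes; the reaction energies stay electronic and in the gas phase; a reaction energy is, for both members, the difference between the reactant and the product, each at its lowest located minimum, left-hand side subtracted from right-hand side; at neither level is a structure relaxed again: reactants and products stand as optimised at B3LYP-D3(BJ)/def2-SVP; reaction energies are ranked with their signs, the more negative being the lower, and not ranked at 1.0 kcal/mol or less apart. At B3LYP/def2-SVP the reaction energy of the 4-bromophenyl member is -23.6 kcal/mol and that of the dimethoxymethyl member -18.3 kcal/mol, so that the 4-bromophenyl member lies 5.3 kcal/mol lower. At B3LYP-D3(BJ)/def2-SVP the 4-bromophenyl member shows a reaction energy of -18.4 kcal/mol, the dimethoxymethyl member one of -14.2 kcal/mol, so that the 4-bromophenyl member lies 4.2 kcal/mol lower. On paper, the dimethoxymethyl member's reaction forwards and the 4-bromophenyl member's backwards add up to an exchange, whose energy is the dimethoxymethyl member's reaction energy less the 4-bromophenyl member's. From B3LYP/def2-SVP to B3LYP-D3(BJ)/def2-SVP, +5.2 kcal/mol is the shift of the 4-bromophenyl member's reaction energy and +4.1 kcal/mol that of the dimethoxymethyl member's: the difference goes from +5.3 kcal/mol to +4.2 kcal/mol, a change of 1.1 kcal/mol. The count for this class covers 128 pairs built from 81 reactions: signs aside, the median is 2.2 kcal/mol for a reaction energy's shift and 0.6 kcal/mol for a difference's change, and 1.2 kcal/mol bounds the change in eight pairs out of ten; for the 86 pairs that can be ranked at B3LYP/def2-SVP, the ranking at B3LYP-D3(BJ)/def2-SVP is the same in 72, reversed in none and too close to call in 14; this pair is one of the pairs counted for the class. In the case of one more pair from this class, take the difference at B3LYP-D3(BJ)/def2-SVP to be its value at B3LYP/def2-SVP: within 1.2 kcal/mol of that value eight times out of ten; the lower member stays the lower in 72 of 86 pairs that can be ranked; a difference changes by 0.6 kcal/mol in the median, a reaction energy on its own shifts by 2.2 kcal/mol: at least twice as much; what is measured is the change of level, not the error of either level. For this pair the rule is off by 1.1 kcal/mol, a miss within the 1.2 kcal/mol that covers eight pairs in ten; the 4-bromophenyl member stays the lower member, at B3LYP/def2-SVP and at B3LYP-D3(BJ)/def2-SVP.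

How often such an estimate holds was counted on some computed cases of the class; for further cases it may hold less often.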